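`C[C:9](C)=[CH2:5].[H]/N=[CH:3]/C(C)=C\O`

Four reacting atoms, C3, H3, C5 and C9, form the ring at the saddle point of this step: `C[C:9](C)=[CH2:5].[H]/N=[CH:3]/C(C)=C\O>>[H]/N=[C:3](\C(C)=C/O)[C:9](C)(C)[CH3:5]`. Sorted by what happens to the bonds, this step stands with steps that start from two molecules, from a public data set, recomputed at one level, in which likewise a carbon-carbon bond forms, a carbon-hydrogen bond forms, a carbon-hydrogen bond breaks and a carbon-carbon double bond becomes a single bond. Of a structure only the changing bonds, and which of them have an atom in common, decide on membership; 10 non-hydrogen atoms is the largest member's size.

The first molecule, `[CH2:5]=[C:9](C)C`, is isobutene, an alkene whose double bond joins C9 to C5. C9 carries two methyl groups and no hydrogen; C5 is a methylene end with two hydrogens. The second molecule, `[H]/N=[CH:3]/C(C)=C\O`, is an open chain with an imine at one end and an enol at the other. C3 is the imine carbon, and it has three neighbours: the nitrogen, joined by the double bond and carrying one hydrogen; H3, the one hydrogen on C3; and an alkene carbon. That alkene carbon bears a methyl group, and its double bond joins it to a carbon that carries the hydroxyl group and one hydrogen. Between these two molecules, two bonds form and one breaks. C3-H3 breaks, and C5-H3 forms at the methylene end. C9-C3 forms, the bond that joins the two molecules into one. C9-C5 drops to a single bond. In the product, `[H]/N=[C:3](\C(C)=C/O)[C:9](C)(C)[CH3:5]`, C3 bears a tertiary butyl group in place of H3, with C9 as its central carbon and C5, now carrying three hydrogens, as one of its three methyl groups.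

Measured from the separated molecules, the two barriers share one level, B3LYP-D3(BJ)/def2-SVP, which also gave geometries and harmonic frequencies; each gas counts as ideal, 1 atm, 298.15 K; in this class two molecules meet at the saddle point. From electronic to Gibbs free energy a barrier adds three changes: zero-point energy, thermal enthalpy, and entropy times minus the temperature. The electronic barrier of this step, 69.8 kcal/mol, becomes 81.9 kcal/mol in free energy: the correction amounts to +12.1 kcal/mol. The entropy term alone comes to +13.6 kcal/mol: at the saddle point two molecules move as one unit, and free motion has turned into vibration. Over 72 counted steps of the class: a median correction of +12.5 kcal/mol, +10.0 kcal/mol to +14.5 kcal/mol for four in five; this step's correction lies inside that range. With 12.5 kcal/mol added, the electronic barrier met the barrier in free energy within 2.5 kcal/mol in at least four of five counted steps; the same serves for a further step of the class. Here: 82.3 kcal/mol by the sum, 81.9 kcal/mol by the calculation: 0.4 kcal/mol apart, inside the margin.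

How often such an estimate holds was counted on some computed cases of the class; for further cases it may hold less often.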